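In `C[O:6][CH:1]1C[O:7][CH2:5]1>>C[O:6][CH2:5][C@H:1]1C[O:7]1`, O6-C5 forms, C1-O7 forms, O7-C5 breaks and O6-C1 breaks. In this step, as in every member of its class, two carbon-oxygen bonds form and two carbon-oxygen bonds break; the members are steps that start from one molecule, all from two public data sets and recomputed here. For the class it counts which bonds change and which of them share an atom, nothing else in the molecule; no member has more than 9 non-hydrogen atoms. What is the starting molecule? It is an oxetane with a methoxy group: a saturated ring of four atoms, made up of O7, C5, C1 and an unlabelled methylene carbon, with O7 joined to both methylene carbons. Where do the reacting atoms sit? C1 is the ring carbon that carries the substituent; it bears one hydrogen and the methoxy oxygen O6, and O6 in turn bears a methyl group. C5 is a ring methylene with two hydrogens, bonded to O7 and to C1. What does the product bring that is new? You now have a three-membered ring of O7, C1 and the unlabelled methylene carbon: an epoxide. C1 bears O7 and one hydrogen, and as drawn it is a stereocentre with a defined configuration. C5 stands outside the ring as a methylene carrying O6, which gives a methyl ether side chain. And the saddle point between the two molecules? There the reacting atoms C1, C5, O6 and O7 form a ring of four atoms. The two barriers are taken from the minimum at the reactant end of the path; one level serves throughout, B3LYP-D3(BJ)/def2-SVP in the gas phase, for geometries and harmonic frequencies too; in this class one molecule passes through the saddle point. Vibrations keep half a quantum each even at absolute zero: the zero-point energy; its change on the way to the saddle point goes into the barrier. This step has an electronic barrier of 78.2 kcal/mol; with zero-point energy it stands at 74.9 kcal/mol: a correction of -3.3 kcal/mol. 127 steps of the class are counted: their median correction is -3.4 kcal/mol, and four of five run from -4.2 kcal/mol to -2.8 kcal/mol; this step's correction lies inside that range. The rule to carry over: electronic barrier less 3.4 kcal/mol gives the barrier with zero-point energy, within 0.8 kcal/mol for at least four in five counted steps. Here: 74.8 kcal/mol with the median correction, 74.9 kcal/mol by the calculation: 0.1 kcal/mol apart, inside the margin.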